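Exam question: follow the step `C[B@H-:9](CC#N)[N+:1](C)=[CH2:3]>>C[B:9](CC#N)[N:1](C)[CH3:3]` along its path from the reactant end to the product end, and give the height of its barrier and the place of its transition state.

Two bonds are at stake: the new bond H9-C3 forms, and B9-H9 breaks. In the reactant, H9 is bonded to B9. That boron also carries a methyl group and a cyanomethyl group and is bonded to N1, which gives it four neighbours and a formal negative charge. N1 carries a methyl group, a bond to B9 and a double bond to the methylene end C3, and it bears a formal positive charge. In the product, the former H9 is bonded to C3, which is now a methyl group on N1, and C3-N1 drops to a single bond. N1 there carries two methyl groups and B9. B9 has three neighbours on that side: its methyl group, its cyanomethyl group and N1. Neither atom bears a formal charge in the product. Every other atom keeps its neighbours as drawn, and the cyano group is drawn alike on both sides.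

As drawn, from left to right, this step is a hydride shift from boron to carbon in the Lewis adduct of a borane and an imine. The step starts from the Lewis adduct of the borane and the imine, and the B-N bond stays; the saddle point and the path are computed here for that adduct alone, in the gas phase.

For all that comes next, the level is B3LYP-D3(BJ)/def2-SVP in the gas phase, the energies are given in electronic energy and a barrier is counted from the minimum at the reactant end of the path, unless something else is named. In the same way, the charges are IAO charges and the bond orders are of Wiberg's kind, in the IAO basis.

H9 starts on B9 and ends on C3, so these three atoms are the ones to look at on the climb. Along the path, the point at 23% of the stretch of the path in which the bonds change has an electronic energy at B3LYP-D3(BJ)/def2-SVP in the gas phase of 31.3 kcal/mol above the minimum at the reactant end of the path, with 1.89 Å for H9-C3 (bond order 0.12), 1.27 Å for B9-H9 (0.75).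

How high is the barrier? The calculation gives a 31.3 kcal/mol barrier at B3LYP-D3(BJ)/def2-SVP in the gas phase, in electronic energy, above the minimum at the reactant end of the path. Beside it stands a 30.7 kcal/mol barrier at ωB97M-V/def2-TZVP//B3LYP-D3(BJ)/def2-SVP in the gas phase, in electronic energy, above the minimum at the reactant end of the path.

Where does the transition state lie? 23% of the stretch of the path in which the bonds change lies before the transition state. Judged by how far the bond changes have come at the transition state, 16% on average (under 40% early, over 60% late), the transition state is early; the per cent of the stretch says where it lies on the way, which is another measure. The path runs in one stage.

How do H9-C3 and B9-H9 stand towards the close of the stretch in which the bonds change? The point at 96% of the stretch of the path in which the bonds change has an electronic energy at B3LYP-D3(BJ)/def2-SVP in the gas phase of 2.7 kcal/mol above the minimum at the reactant end of the path, with 1.12 Å for H9-C3 (bond order 0.89), 1.99 Å for B9-H9 (0.04). The path goes on beyond the point at 96% of that stretch: the energy there is still 31.0 kcal/mol above the minimum at the product end of the path. The step has a reaction energy of -28.3 kcal/mol at B3LYP-D3(BJ)/def2-SVP in the gas phase, in electronic energy, between the minima at the two ends of the path.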